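In `Clc1ccc([N:8]=[N+:7]=[N-:2])cc1.N#C[C:4](C#N)=[CH2:1]>>N#C[C:4]1(C#N)[N:8](c2ccc(Cl)cc2)[N:7]=[N:2][CH2:1]1`, two bonds have to be made, N8-C4 and N2-C1, and the drawing shows none that breaks outright. The double bond C4-C1 drops to a single bond, and N8-N7 drops to a single bond as well. The step drawn here, read from left to right, is a 1,3-dipolar cycloaddition of an azide to an alkene.

The azide `[N-:2]=[N+:7]=[N:8]c1ccc(Cl)cc1` is a chain of three nitrogen atoms: N8 carries the chlorophenyl ring, N7 stands in the middle with the formal positive charge, and N2 is the terminal atom with the formal negative charge. The alkene `[CH2:1]=[C:4](C#N)C#N` has two different ends: C4 carries both cyano groups, while C1 is a methylene end with two hydrogen atoms. The labels pair these ends in one way, so N8 bonds to the substituted carbon C4 and N2 bonds to the methylene carbon C1. The drawn product `N#C[C:4]1(C#N)[CH2:1][N:2]=[N:7][N:8]1c1ccc(Cl)cc1` is a five-membered ring of N8, N7, N2, C1 and C4, with N7 and N2 joined by a double bond, the chlorophenyl ring on N8 and both cyano groups on C4. No atom leaves either reactant: the product holds every atom of both. Open so far are the place of the transition state, the height of the barrier and the order in which the two new bonds arise.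

Throughout what follows, the level is B3LYP-D3(BJ)/def2-SVP in the gas phase, the energies are given in electronic energy and a barrier is counted from the complex of the two partners, unless something else is named. Likewise, by bond order is meant the Wiberg bond order in the IAO basis, by charge the IAO charge.

The distances to watch along the path are N8-C4 and N2-C1. At 1% of the stretch of the path in which the bonds change, the electronic energy at B3LYP-D3(BJ)/def2-SVP in the gas phase is 5.8 kcal/mol above the complex of the two partners, with N8-C4 at 2.66 Å (bond order 0.03), N2-C1 at 2.49 Å (0.08).

Where on the path does the transition state lie? The transition state is reached at 42% of the stretch of the path in which the bonds change. How high is it? The calculation puts the climb at a barrier of 17.6 kcal/mol at B3LYP-D3(BJ)/def2-SVP in the gas phase, in electronic energy, above the complex of the two partners. Beside it stands a barrier of 22.8 kcal/mol at ωB97M-V/def2-TZVP//B3LYP-D3(BJ)/def2-SVP in the gas phase, in electronic energy, above the complex of the two partners.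

How far have the two forming bonds come at that point? At the transition state the two forming bonds stand, on average, at 37% of their change in bond order; under 40% counts as early and over 60% as late, so it is early; the per cent of the stretch measures something else, the place on the way. Which of the two has come further there? N2-C1 is further along than N8-C4 at the transition state.

Do the two bonds change together or one after the other? Along the path N8-C4 lags behind N2-C1. Bond by bond, N2-C1 is half changed at 41% of the stretch of the path in which the bonds change, and N8-C4 is half changed at 69% of that stretch. The path has a single stage.

The bond to look at next is N8-C4. At 74% of the stretch of the path in which the bonds change, the electronic energy at B3LYP-D3(BJ)/def2-SVP in the gas phase is 9.8 kcal/mol above the complex of the two partners, with N8-C4 at 1.97 Å (bond order 0.53), N2-C1 at 1.52 Å (0.92). At 74% of that stretch the path is not yet at its end: the energy there lies 18.9 kcal/mol above the minimum at the product end of the path. The step as drawn carries a -9.1 kcal/mol reaction energy at B3LYP-D3(BJ)/def2-SVP in the gas phase, in electronic energy, between the minima at the two ends of the path.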